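`C/[N+:9]([O-:4])=[CH:5]/c1ccccc1F.C[C:3]1=[CH:8]C1`

Notes to self on this series, for when I come back to it.

The one position that varies is the group on C5, and four aryl groups are tried there: 2-fluorophenyl, 2-chlorophenyl, 3-cyanophenyl and 3-chlorophenyl. The rest stays put. N9 carries a methyl group and is formally positive, O4 is the formally negative oxygen on N9, and C5 is double-bonded to N9 and carries one hydrogen. The partner is always `C[C:3]1=[CH:8]C1`, a ring of three carbons with a methyl group on C3 and a double bond between C3 and C8.

Take the 2-fluorophenyl member as the worked drawing: `C/[N+:9]([O-:4])=[CH:5]/c1ccccc1F.C[C:3]1=[CH:8]C1>>C[N:9]1[O:4][C@@:3]2(C)C[C@H:8]2[C@H:5]1c1ccccc1F`. Reading it from left to right, two bonds form, C5-C8 and O4-C3. A ring of five atoms closes through C5, N9, O4, C3 and C8, and the reacting atoms already form a ring of that size at the transition state in all four members. C5-N9 drops to a single bond, and C8-C3 drops to a single bond too. The three-membered ring survives in the product, sharing C3 and C8 with the new five-membered ring. The formal charges on N9 and O4 are gone in the product as drawn. C3, C8 and C5 are all stereocentres there.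

Now what differs. The aryl group hangs on C5, one of the carbons that gains a new bond, and the substituent on that aryl group lies outside the ring of five atoms. No substituent atom takes part in a bond that forms. Count from the phenyl carbon bonded to C5. The fluorine of the 2-fluorophenyl member and the chlorine of the 2-chlorophenyl member stand on the neighbouring phenyl carbon, and that gives one pair. The cyano group of the 3-cyanophenyl member and the chlorine of the 3-chlorophenyl member stand one carbon further round, and that gives the second pair. Cutting the other way, the 2-chlorophenyl and 3-chlorophenyl members carry the same element in two different places.

Open questions for this set: how high is the barrier in each pair, how wide is the whole spread, and what else changes from member to member?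

Energies next. What follows is electronic energy at ωB97M-V/def2-TZVP on geometries from B3LYP-D3(BJ)/def2-SVP in the gas phase, with each barrier counted from the separated molecules, wherever nothing else is named.

Start with the pair whose group stands beside the attachment point: the barrier in electronic energy above the separated molecules at ωB97M-V/def2-TZVP//B3LYP-D3(BJ)/def2-SVP in the gas phase for the 2-fluorophenyl member, 9.2 kcal/mol, and that for the 2-chlorophenyl member, 8.3 kcal/mol, are about the same. In the second pair, the barrier in electronic energy above the separated molecules at ωB97M-V/def2-TZVP//B3LYP-D3(BJ)/def2-SVP in the gas phase for the 3-cyanophenyl member, 9.3 kcal/mol, and that for the 3-chlorophenyl member, 9.4 kcal/mol, are about the same. Over all four members the calculation has a range of 1.1 kcal/mol between the lowest and the highest value of the barrier in electronic energy above the separated molecules at ωB97M-V/def2-TZVP//B3LYP-D3(BJ)/def2-SVP in the gas phase in the series.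

Does the reaction energy go along with the barrier here? In rising order of the reaction energy in electronic energy between the separate, relaxed molecules of the two sides at ωB97M-V/def2-TZVP//B3LYP-D3(BJ)/def2-SVP in the gas phase: the 2-chlorophenyl member, -56.0 kcal/mol, and the 3-chlorophenyl member, -55.6 kcal/mol, and the 3-cyanophenyl member, -55.4 kcal/mol, and the 2-fluorophenyl member, -55.1 kcal/mol, about the same.

Now the transition state itself, and for that a definition. By bond order is meant the Wiberg bond order in the IAO basis, at B3LYP-D3(BJ)/def2-SVP. Where on the path does the saddle point stand? The transition state is early in all four members.

How far have the two new bonds come, taken as a couple? On average the two forming bonds stand at 29% of their change in bond order at the transition state of the 2-fluorophenyl member, and on average the two forming bonds stand at 29% of their change in bond order at the transition state of the 2-chlorophenyl member. In the second pair, on average the two forming bonds stand at 28% of their change in bond order at the transition state of the 3-cyanophenyl member, and on average the two forming bonds stand at 29% of their change in bond order at the transition state of the 3-chlorophenyl member.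

Which of the two new bonds has come further in a given member? Take the two chlorine members, the ones that share an element. At the transition state of the 2-chlorophenyl member, C5-C8 and O4-C3 are about equally far along. Moving the chlorine round the phenyl ring, at the transition state of the 3-chlorophenyl member, O4-C3 and C5-C8 are about equally far along.

How evenly do the bonds change, as a single number? The optimised structures carry a synchronicity of 1.00 at the transition state of the 2-fluorophenyl member and a synchronicity of 0.99 at the transition state of the 3-cyanophenyl member.

Last quantity to note down is one distance, the forming bond to oxygen. The pair with the group beside the attachment point has O4-C3 at 2.17 Å at the transition state of the 2-fluorophenyl member and O4-C3 at 2.18 Å at the transition state of the 2-chlorophenyl member. The second pair has O4-C3 at 2.17 Å at the transition state of the 3-cyanophenyl member and O4-C3 at 2.16 Å at the transition state of the 3-chlorophenyl member.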